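Take `CC(=O)OCc1cc[c:3]([N+:6]#[C-:8])cc1>>CC(=O)OCc1cc[c:3]([C:8]#[N:6])cc1`: C3-C8 forms and C3-N6 breaks. The step drawn here, read from left to right, is a rearrangement of an isocyanide to a nitrile.

What are you looking at in the reactant, `[C-]#[N+]c1ccc(COC(C)=O)cc1`? Start with the benzene ring, a ring of six carbons with two substituents on opposite ring positions. One substituent is a methylene group. Its carbon is bonded to the ring and to an oxygen, and that oxygen belongs to an acetate ester, whose carbonyl carbon bears a methyl group.

The other substituent is the reacting one. Which ring atom carries it? That is C3. Two ring carbons and N6 are the three neighbours of C3 in the reactant, and C3 bears no hydrogen. What does N6 hold? It has two neighbours, C3 and C8, and it carries a formal positive charge. And C8? This is a terminal carbon, with N6 as its sole neighbour through a triple bond, and it carries a formal negative charge. Read outward from the ring, the chain runs C3, N6, C8, with the nitrogen in the middle and the carbon at the end.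

How many atoms does the change touch? Three: C3, N6 and C8. The methylene group, the ester and the other five ring carbons are drawn the same on both sides of the arrow, and N6 and C8 stay joined by a triple bond as drawn.

Now the product, `CC(=O)OCc1cc[c:3]([C:8]#[N:6])cc1`. Its new bond is C3-C8: the ring carbon C3 now bears C8, C8 has C3 and N6 as its neighbours, N6 is the terminal atom, and N6 and C8 are both formally neutral.

Counted from the reactant at its lowest located minimum; in this class one molecule passes through the saddle point; all at B3LYP-D3(BJ)/def2-SVP, geometries and harmonic frequencies too, as an ideal gas at 298.15 K and 1 atm. A Gibbs free energy of activation adds to the electronic barrier the changes in zero-point energy, thermal enthalpy and, times minus the temperature, entropy. In electronic energy 42.2 kcal/mol, in free energy 40.8 kcal/mol: this reaction's correction comes to -1.4 kcal/mol. 192 reactions of the class are counted: their median correction is -1.5 kcal/mol, and four of five run from -1.9 kcal/mol to -1.3 kcal/mol; here it lies inside that range. A margin of 0.4 kcal/mol around the electronic barrier less 1.5 kcal/mol took in at least four in five of these reactions: keep it for a further reaction. For this reaction the median correction gives 40.7 kcal/mol, the computed barrier 40.8 kcal/mol: a gap of 0.1 kcal/mol, inside the margin.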